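The bonds to be made in `[CH:4]#[N+:3][NH-:8].C1CC([CH:1]=[CH2:7])C1>>C1CC([C@@H:1]2[CH:4]=[N:3][NH:8][CH2:7]2)C1` are C4-C1 and N8-C7, each joining an end of one molecule to an end of the other. The step drawn here, read from left to right, is a 1,3-dipolar cycloaddition of a nitrile imine to an alkene. The nitrile imine `[CH:4]#[N+:3][NH-:8]` is an open chain of three heavy atoms. C4 carries one hydrogen and is drawn with a triple bond to N3; N3 bears a formal positive charge and has a single bond to N8; N8 carries one hydrogen and a formal negative charge. The alkene `[CH2:7]=[CH:1]C1CCC1` has its double bond between C1 and C7. C1 carries one hydrogen and a cyclobutane ring, attached through one ring carbon, and C7 is a terminal methylene group. The cyclobutane ring is the one substituent at the reacting atoms of either molecule. As drawn, C4 bonds to C1, the alkene carbon bearing the ring, and N8 bonds to C7, the methylene end. C4-N3 passes from a triple bond to a double bond, and C1-C7 drops to a single bond. The formal charges on N3 and N8 are absent from the drawn product. The product `[CH:4]1=[N:3][NH:8][CH2:7][C@@H:1]1C1CCC1` contains a new five-membered ring made up of C1, C4, N3, N8 and C7. In this ring, C1 is a stereocentre bearing one hydrogen and the intact cyclobutane ring, and C4 bears one hydrogen and a double bond to N3. N8 bears its hydrogen, and C7 is a ring methylene group bonded to N8. Counted from the separated molecules: electronic energies, gas phase, geometries from B3LYP-D3(BJ)/def2-SVP throughout. This step's barrier reads 5.1 kcal/mol at B3LYP-D3(BJ)/def2-SVP and 8.2 kcal/mol at ωB97M-V/def2-TZVP, a move by +3.1 kcal/mol. In its class, 173 steps computed alike, the same change comes to +3.7 kcal/mol in the median and to between +3.0 kcal/mol and +5.3 kcal/mol in eight of ten: this step lies inside that span. In eight of ten or more of these steps the class's median, added to the barrier at B3LYP-D3(BJ)/def2-SVP, gave the barrier at ωB97M-V/def2-TZVP to within 1.6 kcal/mol: on a next step of the class computed alike allow for that much. Held against this step: the sum, 8.8 kcal/mol, lies 0.6 kcal/mol from the barrier at ωB97M-V/def2-TZVP, 8.2 kcal/mol: inside the allowance.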